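How high is the barrier of this step, and how long are its two breaking bonds at the transition state?

Good question, and we can reason toward it from the structures. The forecaster could see those structures and which bonds change, and it could see no number from the calculation. The step as drawn is `O=[C:2]1[O:9][C@H:11]2[CH:7]=[CH:10][C@:6]1(C(F)(F)F)[CH:4]=[C:5]2CO>>O=[C:2]=[O:9].OC[c:5]1[cH:11][cH:7][cH:10][c:6](C(F)(F)F)[cH:4]1`.

As drawn, from left to right, this step is a retro-Diels-Alder loss of carbon dioxide from the bicyclic adduct of a 2-pyrone and an alkyne.

Let us read the reactant slowly. C2 carries the carbonyl oxygen and is bonded to O9 and to C6. O9 is bonded to C11, so the bridge between C6 and C11 runs through C2 and O9. C6 carries the trifluoromethyl group, and C5 carries the hydroxymethyl group. The two bonds that break are C6-C2 and C11-O9. C2 and O9 depart as `O=C=O`, while C4, C5, C6, C7, C10 and C11 remain in the ring of `OCc1cccc(C(F)(F)F)c1`.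

The forecaster reasoned that a very stable small molecule would leave and that the remaining ring would gain stabilization. It reasoned that so strongly exothermic a step should have an early transition state. The forecaster judged C11-O9 to be the weaker of the two bonds and expected it to be stretched somewhat more. The forecaster reasoned that the trifluoromethyl group beside C6-C2 should hold that bond back. The forecaster argued that this group should raise the cost slightly and that the forming ring should lower it.

Now we can turn to the calculation, beginning with the energies. What follows is electronic energy at ωB97M-V/def2-TZVP on geometries from B3LYP-D3(BJ)/def2-SVP in the gas phase wherever nothing else is named, with each barrier counted from the minimum at the reactant end of the path. The whole step comes to a reaction energy of -49.0 kcal/mol in electronic energy between the minima at the two ends of the path at ωB97M-V/def2-TZVP//B3LYP-D3(BJ)/def2-SVP in the gas phase. The climb to the transition state comes out as a 19.7 kcal/mol barrier in electronic energy above the minimum at the reactant end of the path at ωB97M-V/def2-TZVP//B3LYP-D3(BJ)/def2-SVP in the gas phase. The blind forecast of 27.0 kcal/mol for the barrier in electronic energy above the minimum at the reactant end of the path at ωB97M-V/def2-TZVP//B3LYP-D3(BJ)/def2-SVP in the gas phase came out 7.3 kcal/mol too high.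

Next comes the geometry, one breaking bond at a time. On the carbon side the path opens with C6-C2 measuring 1.56 Å at the reactant end of the path and arrives at C6-C2 measuring 1.79 Å at the transition state. The forecast of 2.20 Å for C6-C2 came out 0.41 Å too long. On the oxygen side the path opens with C11-O9 measuring 1.47 Å at the reactant end of the path and arrives at C11-O9 measuring 1.91 Å at the transition state. The forecast of 2.10 Å for C11-O9 came out 0.19 Å too long.

Lengths are one measure, and bond orders are another. By bond order is meant the Wiberg bond order in the IAO basis, by charge the IAO charge, at B3LYP-D3(BJ)/def2-SVP. The two breaking bonds show a C6-C2 bond order of 0.61 at the transition state and a C11-O9 bond order of 0.45. In the departing fragment we find an O9-C2 bond order of 1.41. The ring bonds drawn double in the reactant show a C10-C7 bond order of 1.71 and a C4-C5 bond order of 1.69. The ring bonds at C6 show a C6-C10 bond order of 1.09 and a C6-C4 bond order of 1.08, and those at C11 show a C7-C11 bond order of 1.17 and a C11-C5 bond order of 1.13.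

How far has each breaking bond come? C6-C2 has made 31% of its change in bond order, and C11-O9 has made 49% of its change in bond order. On average the two breaking bonds stand at 40% of their change in bond order. At the transition state, C11-O9 is further along than C6-C2, with a synchronicity of 0.77 at the transition state. Along the path the bonds change in one stage.

Which end of the path, then, does the saddle point stand nearer to? The blind forecast that the transition state would be early holds: the transition state is early.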